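`C[NH:7][NH:1][C:8](C)(C)[CH2:3]C`

Start with what stays put. Both reactions begin from the same kind of chain: a methyl group on N7, H7 also on N7, N1 bonded to N7 and to C8, and an ethyl group attached to C8 through C3. C8 also carries one methyl group in both. The bond changes are the same on the drawn structures too. H7 has to travel from N7 to C3, and C3 has to part from C8. So C3-H7 forms, C8-C3 breaks, N7-H7 breaks, and `C[CH3:3]` leaves. The remaining fragment is drawn with a double bond between N7 and N1, a plus charge on N1 and a minus charge on C8.

Now the one difference. In the methyl member, `C[CH2:3][C:8](C)(C)[NH:1][NH:7]C`, C8 holds a second methyl group. In the hydrogen member, `C[CH2:3][CH:8](C)[NH:1][NH:7]C`, that position holds a hydrogen. C8-C3 breaks at that very carbon. The varied group therefore sits directly on an atom that gives up a bond.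

That leaves me with three questions. What does the swap do to the barrier? How far has each bond come at each transition state? Where does each step end?

Barrier first. Energies are given in electronic energy at ωB97M-V/def2-TZVP//B3LYP-D3(BJ)/def2-SVP in the gas phase, unless something else is named, and a barrier is counted from the minimum at the reactant end of the path. From the hydrogen member to the methyl member the barrier in electronic energy above the minimum at the reactant end of the path at ωB97M-V/def2-TZVP//B3LYP-D3(BJ)/def2-SVP in the gas phase goes down by 3.7 kcal/mol, from 75.0 kcal/mol to 71.3 kcal/mol.

On to the transition states, and I need a measure for them. The bond orders are of Wiberg's kind, in the IAO basis, at B3LYP-D3(BJ)/def2-SVP. As for position along the path, the transition state is central in both members.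

The group stands on C8. The bond to ask about next is C8-C3. I take the methyl member and hold that bond against the forming one: at the transition state of the methyl member, C3-H7 is less advanced than C8-C3. Against the other breaking bond, at the transition state of the methyl member, N7-H7 is less advanced than C8-C3. That leaves the two bonds at H7. N7-H7 and C3-H7 are about equally far along at the transition state of the methyl member.

I run the same three checks on the hydrogen member. At the transition state of the hydrogen member, C8-C3 is further along than C3-H7. Against the other breaking bond, at the transition state of the hydrogen member, N7-H7 is less advanced than C8-C3. For the two bonds at H7, N7-H7 and C3-H7 are about equally far along at the transition state of the hydrogen member.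

Now I set the two members side by side, bond by bond. The two members are about the same in the mean share of their change in bond order that the three forming and breaking bonds have made, the share of its change in bond order that C3-H7 has made, the share of its change in bond order that C8-C3 has made, the share of its change in bond order that N7-H7 has made and the synchronicity, all at the transition state.

Where does each step end? The reaction energy in electronic energy between the minima at the two ends of the path at ωB97M-V/def2-TZVP//B3LYP-D3(BJ)/def2-SVP in the gas phase for the hydrogen member, 31.7 kcal/mol, and that for the methyl member, 31.4 kcal/mol, are about the same.

One check remains: the barriers from the geometry calculations. The methyl member has a barrier for the methyl member of 62.6 kcal/mol in electronic energy above the minimum at the reactant end of the path at B3LYP-D3(BJ)/def2-SVP in the gas phase. The hydrogen member has a barrier for the hydrogen member of 67.0 kcal/mol in electronic energy above the minimum at the reactant end of the path at B3LYP-D3(BJ)/def2-SVP in the gas phase.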